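`N#C[C:8]([CH:1]=[CH2:3])=[CH2:6].C[N:4]=[O:9]>>C[N:4]1[CH2:3][CH:1]=[C:8](C#N)[CH2:6][O:9]1`

`C[C:8]([CH:1]=[CH2:3])=[CH2:6].C[N:4]=[O:9]>>C[C:8]1=[CH:1][CH2:3][N:4](C)[O:9][CH2:6]1`

Taken from left to right as drawn, the one reaction is a hetero-Diels-Alder reaction of a diene with a heterodienophile and so is the other.

Both members start from the same nitrosomethane, whose methyl group on N4 is common to the two reactions, and from a diene with the carbon chain C3, C1, C8, C6. On the left-hand side of each reaction stand these two separate molecules; on the right-hand side stands one molecule, a six-membered ring of N4, C3, C1, C8, C6 and O9. The right-hand side has two bonds that the left-hand side lacks: C3-N4 and C6-O9. C3-C1 drops to a single bond, C8-C6 drops to a single bond, N4-O9 drops to a single bond, and C1-C8 rises to a double bond. The one changed group is on C8: the cyano member carries a cyano group there, the methyl member a methyl group. On both sides that group sits directly on C8, an atom whose bonds change.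

Lower means more negative or less positive, and a lower member is named only where the two differ by more than 1.0 kcal/mol; for both members the reaction energy is taken between the separate, relaxed molecules of the two sides, right-hand side less left-hand side; the four reaction energies are electronic energies, computed for the gas phase; the structures of reactants and products were optimised once, at B3LYP-D3(BJ)/def2-SVP, and both levels use them.

The cyano member's reaction energy at B3LYP-D3(BJ)/def2-SVP amounts to -38.5 kcal/mol, the methyl member's to -37.2 kcal/mol; the difference comes to 1.3 kcal/mol, and the lower value belongs to the cyano member.

At B3LYP-D3(BJ)/def2-TZVP the reaction energy of the cyano member is -31.1 kcal/mol and that of the methyl member -29.9 kcal/mol; the two differ by 1.2 kcal/mol, with the cyano member the lower.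

Subtracting the cyano member's reaction energy from the methyl member's gives the energy of a formal exchange: the methyl member's reaction forwards, the cyano member's backwards.

From B3LYP-D3(BJ)/def2-SVP to B3LYP-D3(BJ)/def2-TZVP, +7.4 kcal/mol is the shift of the cyano member's reaction energy and +7.3 kcal/mol that of the methyl member's; the difference was +1.3 kcal/mol and becomes +1.2 kcal/mol: a change of 0.1 kcal/mol.

Within the class (527 counted pairs from 530 reactions), a pair's difference changes by a median of 0.4 kcal/mol, against 6.7 kcal/mol for a reaction energy alone, both as sizes; in eight pairs out of ten the change is 1.0 kcal/mol or less; for the 381 pairs that can be ranked at B3LYP-D3(BJ)/def2-SVP, the ranking at B3LYP-D3(BJ)/def2-TZVP is the same in 360, reversed in 2 and too close to call in 19; this pair is part of that count.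

For a pair of the class that was not counted, estimate the difference at B3LYP-D3(BJ)/def2-TZVP by the one at B3LYP-D3(BJ)/def2-SVP; eight times out of ten the two lie within 1.0 kcal/mol; the lower member stays the lower in 360 of 381 pairs that can be ranked; the 0.4 kcal/mol of a difference compares with 6.7 kcal/mol for a reaction energy on its own: at least double; the 1.0 kcal/mol reflects how the differences scatter, not how accurate either level is.

This pair: a change of 0.1 kcal/mol in the difference, within the 1.0 kcal/mol that covers eight pairs in ten; and the cyano member keeps the lower reaction energy from B3LYP-D3(BJ)/def2-SVP to B3LYP-D3(BJ)/def2-TZVP.

How often such an estimate holds was counted on some computed cases of the class; for further cases it may hold less often.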